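How tall is the barrier in this step? Begin with the drawing. `[Pd+:5]([c:3]1cc(/C=C/c2ccc(O)cc2)cnc1OCCO)(<-[P:2](C(C)(C)C)(C(C)(C)C)C(C)(C)C)<-[OH:4][B-:6](O)(O)[c:1]1ccc(F)cc1>>[Pd:5]([c:3]1cc(/C=C/c2ccc(O)cc2)cnc1OCCO)(<-[P:2](C(C)(C)C)(C(C)(C)C)C(C)(C)C)([c:1]1ccc(F)cc1)<-[OH:4][B:6](O)O` Start at the far end, at the hydroxyl on the phenol ring, and cross the alkene link to a pyridine ring. That ring carries a hydroxyethoxy chain on the carbon beside its nitrogen, and the next ring carbon, C3, is bonded to Pd5. Pd5 bears a positive charge and holds three atoms: C3, P2 and O4. Pd5 carries tri-tert-butylphosphine through P2. O4 is a hydroxyl oxygen that gives its electrons to Pd5 and stays bonded to B6, the negatively charged boron, which also holds two hydroxyl groups and C1 of a fluorophenyl ring. What happens here is an aryl transfer from boron to palladium (a transmetalation). C1 leaves B6 for Pd5. Only this step of the coupling was computed, starting from the bound boronate.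

The forecaster, seeing only the drawing, read Pd5 as a cationic, T-shaped centre with an open site opposite P2, and reasoned that the step would be easy: no ligand has to leave, and the four-membered ring through Pd5, O4, B6 and C1 is already set up. It judged C1 electron-rich, sitting on tetrahedral anionic boron, and ready to slide its bond electrons toward the vacant site. It then weighed the drawback: C1 must enter opposite a strong donor, beside C3 and, it mistakenly thought, beside the bulky tert-butyl groups (they sit on P2, across the metal from that site), and the strained ring costs some energy, which argued for a modest barrier rather than a vanishing one. For the saddle point it pictured the fluorophenyl ring tilted upright over palladium, with C1 bridging both centres, the bond from C1 to B6 only partly stretched, and the contact from Pd5 to C1 still well above its final length. It also thought that the collapse of charge separation in the gas phase, from cationic palladium and anionic boron to a neutral palladium diaryl and neutral boric acid, would pay handsomely, and it committed to a strongly downhill step even with the acid weakly held through O4 opposite C3.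

The calculation now answers your question. The medium is the gas phase, the energy electronic, the zero the starting minimum; a free energy is named as such. In place of DFT stands OrbMol v2, a neural network potential whose teacher was ωB97M-V/def2-TZVPD; only one starting conformer was followed. It gives a climb of 10.8 kcal/mol in electronic energy to the saddle point and 13.1 kcal/mol in electronic energy for the reverse step. The same step carries 9.0 kcal/mol as a free energy of activation (298 K, low modes after Grimme). For the barrier the guess was 12.0 kcal/mol, 1.2 kcal/mol too high. The step ends 2.3 kcal/mol below where it began in electronic energy, and in free energy the end lies at -4.3 kcal/mol against the start. The guess for end minus start, -15.0 kcal/mol, lay 12.7 kcal/mol too low.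

Turn now to the atoms around the metal. At the saddle point C1 stands opposite P2, and O4 opposite C3. At the saddle point the angle P2-Pd5-C1 is 179°, at the end 178°. Pd5-C3 is 1.96 Å at the start, 1.97 Å at the saddle point and 1.97 Å at the end. Pd5-P2 is 2.33 Å at the start, 2.39 Å at the saddle point and 2.48 Å at the end. Pd5-O4 goes from 2.15 Å at the start to 2.19 Å at the saddle point. B6-O4 is 1.54 Å at the start, 1.46 Å at the saddle point and 1.40 Å at the end. Then come the two bonds on which the forecaster staked its lengths. Pd5-C1 is 2.35 Å at the start, 2.14 Å at the saddle point and 2.02 Å at the end. For the forming bond at the saddle point the guess was 2.30 Å, 0.16 Å too long. At the start C1-B6 is 1.66 Å, at the saddle point 2.01 Å. On the breaking bond at the saddle point the forecaster said 1.80 Å, which is 0.21 Å too short.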